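In `CO[C:7]#[CH:8].c1ccc2c(c1)O[BH:3]O2>>CO/[CH:7]=[CH:8]/[B:3]1Oc2ccccc2O1` the bonds to make are C8-B3 and C7-H3, and the bond to break is B3-H3. As drawn, from left to right, this step is a hydroboration of an alkyne by a free monomeric borane, boron and hydrogen adding to one side over four centres. The alkyne is methoxyacetylene, `[CH:8]#[C:7]OC`, with a triple bond between C7 and C8. C7 carries the methoxy group through its oxygen, and C8 is the terminal carbon, carrying one hydrogen. The borane is catecholborane, `[BH:3]1Oc2ccccc2O1`. Its boron, B3, carries the hydrogen H3 and two oxygens, and those oxygens are tied to neighbouring carbons of a benzene ring, which gives a five-membered ring containing boron. In the product, `CO/[CH:7]=[CH:8]/[B:3]1Oc2ccccc2O1`, C8-C7 drops to a double bond. C7 now bears the methoxy group and the former H3, while C8 bears its own hydrogen and B3, which keeps its five-membered ring and has carbon where H3 stood. The methoxy group and the boron ring are drawn trans across the double bond. Electronic energies in the gas phase, barriers from the separated molecules; both levels on geometries from B3LYP-D3(BJ)/def2-SVP. -2.3 kcal/mol: by so much this step's barrier moves from M06-2X/def2-TZVP, 23.9 kcal/mol, to ωB97M-V/def2-TZVP, 21.6 kcal/mol. Among the 67 steps of its class computed alike the median move is -0.5 kcal/mol; between -1.3 kcal/mol and -0.2 kcal/mol lie eight of ten: this step lies under the lower end of that span. A small median move, -0.5 kcal/mol: the allowance is what to mind; for a next step computed alike expect the barrier at ωB97M-V/def2-TZVP within 0.8 kcal/mol of its barrier at M06-2X/def2-TZVP plus the class's median: eight of ten or more of the counted steps lay inside. With nothing added this step's barrier at M06-2X/def2-TZVP lies 2.3 kcal/mol from the one at ωB97M-V/def2-TZVP; the class's median brings it to 23.4 kcal/mol, which is 1.8 kcal/mol off: outside the allowance. The 67 steps counted include this step.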